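`C/[N+:8]([CH2-:9])=[CH:4]\C#N.CC(C)(C)[CH:3]=[CH2:7]>>CC(C)(C)[C@@H:3]1[CH2:9][N:8](C)[C@H:4](C#N)[CH2:7]1`

`C/[N+:8]([CH2-:9])=[CH:4]\C#N.COC[CH:3]=[CH2:7]>>COC[C@@H:3]1[CH2:9][N:8](C)[C@H:4](C#N)[CH2:7]1`

The two reactions shown share their class: either one, taken from left to right as drawn, is a 1,3-dipolar cycloaddition of an azomethine ylide to an alkene.

The single change between the two structures is the group on C3: a tert-butyl group in the tert-butyl member, a methoxymethyl group in the methoxymethyl member. On the left-hand side of each reaction stand two molecules. One is the same in both members, the ylide: N8 bears a methyl group and a formal positive charge, C9 is a methylene end with a formal negative charge, and C4 carries the cyano group and a double bond to that nitrogen. The other is a terminal alkene, with C7 as its methylene end and C3 as the carbon that bears the changed group. On the right-hand side stands one neutral molecule with a five-membered ring of C3, C9, N8, C4 and C7. Two bonds of that ring are new: C4-C7 forms and C9-C3 forms. C7-C3 drops to a single bond, and the carbon-nitrogen double bond of the ylide is single on the right. No two atoms bonded on the left are unbonded on the right. The changed group is directly on C3, an atom whose bonds change: an alkene carbon on the left, a ring carbon on the right. In the tert-butyl member C3 is bonded to a carbon bearing three methyl groups; in the methoxymethyl member it is bonded to a methylene whose oxygen bears a methyl group.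

The four numbers rest on the structures optimised at B3LYP-D3(BJ)/def2-SVP; two reaction energies within 1.0 kcal/mol of each other are too close to call; otherwise the more negative one is named as the lower; both reaction energies are defined alike: the difference between the separate, relaxed molecules of the two sides, with the left-hand side subtracted; what is compared throughout is the electronic reaction energy in the gas phase.

At B3LYP/def2-SVP, -48.4 kcal/mol is computed as the reaction energy of the tert-butyl member, -52.5 kcal/mol as that of the methoxymethyl member; the two differ by 4.1 kcal/mol, with the methoxymethyl member the lower.

At B3LYP-D3(BJ)/def2-SVP the reaction energy of the tert-butyl member is -57.8 kcal/mol and that of the methoxymethyl member -60.1 kcal/mol, so that the methoxymethyl member lies 2.3 kcal/mol lower.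

The difference, the methoxymethyl member's reaction energy less the tert-butyl member's, is itself a reaction energy: that of a formal exchange, the methoxymethyl member's reaction run forwards and the tert-butyl member's run backwards.

The step from B3LYP/def2-SVP to B3LYP-D3(BJ)/def2-SVP changes the reaction energy of the tert-butyl member by -9.4 kcal/mol and that of the methoxymethyl member by -7.6 kcal/mol; the difference reads -4.1 kcal/mol at B3LYP/def2-SVP and -2.3 kcal/mol at B3LYP-D3(BJ)/def2-SVP and so changes by 1.8 kcal/mol.

From 354 reactions of this class 381 pairs were formed and counted: the median shift of a reaction energy is 7.8 kcal/mol in size, the median change of a difference 0.7 kcal/mol; eight in ten differences change by 1.3 kcal/mol or less; a lower member is named at B3LYP/def2-SVP in 302 pairs; at B3LYP-D3(BJ)/def2-SVP that member stays lower in 269, gives way in 2, and the call is too close in 31; that count includes this pair.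

On a further pair from this class, the difference at B3LYP/def2-SVP is kept as the estimate at B3LYP-D3(BJ)/def2-SVP, with 1.3 kcal/mol either way covering eight cases out of ten; the ranking is kept in 269 of 302 ranked pairs; the 0.7 kcal/mol of a difference compares with 7.8 kcal/mol for a reaction energy on its own: at least double; the 1.3 kcal/mol reflects how the differences scatter, not how accurate either level is.

Carried over unchanged, this pair's difference would be off by 1.8 kcal/mol, outside the 1.3 kcal/mol allowed; and the methoxymethyl member keeps the lower reaction energy from B3LYP/def2-SVP to B3LYP-D3(BJ)/def2-SVP.

How often such an estimate holds was counted on some computed cases of the class; for further cases it may hold less often.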